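`O=[CH:2][CH2:4][C:5](O)=[CH2:9]`

Start with the ring of four reacting atoms at the saddle point, C2, C4, C5 and C9, and read the reaction you are about to follow: `O=[CH:2][CH2:4][C:5](O)=[CH2:9]>>O=[CH:2][C:5]1(O)[CH2:9][CH2:4]1`. In this step, as in every member of its class, two carbon-carbon bonds form, a carbon-carbon bond breaks and a carbon-carbon double bond becomes a single bond; the members are steps that start from one molecule, all from a public data set and recomputed here. For the class it counts which bonds change and which of them share an atom, nothing else in the molecule; no member has more than 10 non-hydrogen atoms.

What do you have at the start? The reactant `[CH2:9]=[C:5](O)[CH2:4][CH:2]=O` is an open chain of four carbons. Keep your eye on the labels, because you need them for every bond. At one end you find C2, the aldehyde carbon, with its doubly bonded oxygen and one hydrogen. C2 is bonded to C4, a methylene group, and C4 is bonded to C5. C5 carries a hydroxyl group and a double bond to C9, a methylene end.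

Which bonds change? C4-C2 breaks. C5-C2 forms, at the carbon that holds the hydroxyl group. C4-C9 forms between the two methylene carbons. C5-C9 drops to a single bond.

Now look at the product `O=[CH:2][C:5]1(O)[CH2:9][CH2:4]1`: what is new in it? You see a three-membered ring of C4, C5 and C9, with C4 and C9 as its two methylene groups. C5 is a ring carbon that bears the hydroxyl group and the aldehyde group, whose carbon is C2.

Measured from the minimum at the reactant end of the path, the two barriers share one level, B3LYP-D3(BJ)/def2-SVP in the gas phase, which also gave geometries and harmonic frequencies; in this class one molecule passes through the saddle point. Zero-point energy is what a molecule's vibrations keep at absolute zero; a barrier takes in its change from starting point to saddle point. This step's barrier goes from 77.9 kcal/mol in electronic energy to 76.3 kcal/mol with zero-point energy: by -1.6 kcal/mol. 257 steps counted for the class: a median correction of -2.0 kcal/mol, four in five between -3.1 kcal/mol and -1.3 kcal/mol; this step's correction lies inside that range. An estimate for a further step of the class: its electronic barrier with 2.0 kcal/mol taken off, give or take 1.1 kcal/mol; at least four counted steps in five bear that out. What the median correction gives here, 75.9 kcal/mol, misses the computed 76.3 kcal/mol by 0.4 kcal/mol: inside the margin.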